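Begin at the reactant end of the path, with the optimised structure of `C[O:8][C:6]1(CC(=O)C(F)(F)F)[N:1]=[N:9]1`, in which no bond has yet started to change. This molecule holds a three-membered ring. The ring consists of C6, N1 and N9, and N1 and N9 are joined by a double bond. C6 is the only ring carbon, and it bears two groups outside the ring: a methoxy group through O8, and a methylene carbon that leads on to a ketone carbonyl carrying a trifluoromethyl group.

The step as drawn is `C[O:8][C@@:6]1(CC(=O)C(F)(F)F)[N:1]=[N:9]1>>C[O:8][C:6]CC(=O)C(F)(F)F.[N:1]#[N:9]`. As drawn, from left to right, this step is a loss of dinitrogen from a diazirine to a carbene. Reading the two sides against each other, two bonds break, C6-N1 and C6-N9. N1 and N9 leave the molecule as `N#N`, and their double bond becomes the triple bond of that molecule. C6 remains in `C[O:8][C:6]CC(=O)C(F)(F)F`, bonded to O8 and to the methylene carbon, with both ring bonds gone. The carbonyl group and the trifluoromethyl group are drawn alike on both sides. The structures fix the two ends and leave open what lies between them.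

What follows is electronic energy at B3LYP-D3(BJ)/def2-SVP in the gas phase wherever nothing else is named, with each barrier counted from the minimum at the reactant end of the path. By bond order is meant the Wiberg bond order in the IAO basis. The path runs in one stage. C6 holds both bonds that break, and these two, C6-N1 and C6-N9, are the ones to watch.

Where does the transition state lie? The transition state comes at 28% of the stretch of the path in which the bonds change. At that point the bonds to read are C6-N1 and C6-N9, at the carbon that carries O8. 28% into the stretch of the path in which the bonds change, the electronic energy at B3LYP-D3(BJ)/def2-SVP in the gas phase stands at 27.9 kcal/mol above the minimum at the reactant end of the path; C6-N1 is 2.01 Å long (bond order 0.52), C6-N9 is 1.71 Å long (0.69).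

How high does the energy stand at the saddle point? The climb comes out as a 27.9 kcal/mol barrier in electronic energy above the minimum at the reactant end of the path at B3LYP-D3(BJ)/def2-SVP in the gas phase, set beside a 29.6 kcal/mol barrier in electronic energy above the minimum at the reactant end of the path at ωB97M-V/def2-TZVP//B3LYP-D3(BJ)/def2-SVP in the gas phase.

How far have the bond changes come there? Judged by how far the bond changes have come at the transition state, 36% on average (under 40% early, over 60% late), the transition state is early; the per cent of the stretch says where it lies on the way, which is another measure.

N1 and N9 are the atoms to watch next, each by its distance from C6, towards the close of the stretch. 99% into the stretch of the path in which the bonds change, the electronic energy at B3LYP-D3(BJ)/def2-SVP in the gas phase stands at 6.9 kcal/mol above the minimum at the reactant end of the path; C6-N1 is 2.77 Å long (bond order 0.04), C6-N9 is 2.55 Å long (0.06).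

The point at 99% of that stretch is not the path's end: its energy stands 5.7 kcal/mol above the minimum at the product end of the path. The calculation gives a reaction energy in electronic energy between the minima at the two ends of the path at B3LYP-D3(BJ)/def2-SVP in the gas phase that comes to 1.2 kcal/mol. This step's reaction energy is better taken from ωB97M-V/def2-TZVP, which on the same geometries gives -3.6 kcal/mol. In electronic energy the path therefore ends below its start, not above.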